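Take `C[S:3]Cc1cccc(C(F)(F)F)c1.[CH3:5][Br:4]>>C[S@+:3](Cc1cccc(C(F)(F)F)c1)[CH3:5].[Br-:4]` and start with what sits on the reacting atoms. On the left, S3 carries a methyl group and a methylene group, and that methylene leads to a benzene ring. The ring bears a trifluoromethyl group in the meta position. Now look at the other partner: C5 carries three hydrogens and Br4. What must change? S3-C5 forms and C5-Br4 breaks. On the right, S3 carries three carbon groups and a positive formal charge, and Br4 stands alone as bromide.

As drawn, from left to right, this step is a bimolecular alkylation of a sulfide by an alkyl halide to a sulfonium salt.

What would you make of these structures with no numbers in hand? The forecaster reasoned that S3 would attack C5 from the back side and displace Br4 in one concerted substitution. It thought the soft, polarizable sulfur should suit the soft carbon electrophile. The forecaster argued that bromide should be a good leaving group. It expected the trifluoromethyl group to draw a little electron density from S3 by induction, and it judged that this effect should be mild across the saturated carbon and the meta position. The forecaster reasoned that the polar continuum should hold down both the barrier and the reaction energy because charge is created along the way. It concluded that the barrier should be moderate, and it expected the reaction to release a little energy.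

Now to the calculation: what follows is electronic energy at ωB97M-V/def2-TZVP on geometries from B3LYP-D3(BJ)/ma-def2-SVP (with p functions on hydrogen) in a conductor-like polarizable continuum model of acetonitrile wherever nothing else is named, with each barrier counted from the separated molecules; the geometries were optimised in that medium too.

How high is the saddle point? The calculation finds a barrier in electronic energy above the separated molecules at ωB97M-V/def2-TZVP//B3LYP-D3(BJ)/ma-def2-SVP (with p functions on hydrogen) in a conductor-like polarizable continuum model of acetonitrile that comes to 16.4 kcal/mol. As for the barrier, the blind forecast of 23.0 kcal/mol for the barrier in electronic energy above the separated molecules at ωB97M-V/def2-TZVP//B3LYP-D3(BJ)/ma-def2-SVP (with p functions on hydrogen) in a conductor-like polarizable continuum model of acetonitrile came out 6.6 kcal/mol too high.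

From where do you count, though? The two partners can also meet in a complex at the reactant end of the path. Start from that complex and you have a barrier in electronic energy above the complex of the two partners at ωB97M-V/def2-TZVP//B3LYP-D3(BJ)/ma-def2-SVP (with p functions on hydrogen) in a conductor-like polarizable continuum model of acetonitrile that comes to 20.6 kcal/mol.

How far apart do the two zeros lie for the method that built the geometries? Counted from the complex of the two partners the barrier in electronic energy at B3LYP-D3(BJ)/ma-def2-SVP (with p functions on hydrogen) in a conductor-like polarizable continuum model of acetonitrile is 4.8 kcal/mol higher than counted from the separated molecules. Keep basis-set superposition in mind: with a double-zeta basis, partners that sit close use each other's basis functions, so the complex and the saddle point both come out a few kcal/mol too low relative to the separated molecules.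

What do you see if you keep the structures and change the method? Keeping the structures of the saddle point and of the minima on both sides as B3LYP-D3(BJ)/ma-def2-SVP (with p functions on hydrogen) gave them, the barrier in electronic energy above the separated molecules in a conductor-like polarizable continuum model of acetonitrile is 10.1 kcal/mol at B3LYP-D3(BJ)/ma-def2-SVP (with p functions on hydrogen), 10.1 kcal/mol at B3LYP-D3(BJ)/def2-TZVP, 12.8 kcal/mol at PBE0-D3(BJ)/def2-TZVP, 16.6 kcal/mol at ωB97X-D/def2-TZVP and 16.4 kcal/mol at ωB97M-V/def2-TZVP.

And where does the step lead? The step has a reaction energy of -6.9 kcal/mol in electronic energy between the separate, relaxed molecules of the two sides at ωB97M-V/def2-TZVP//B3LYP-D3(BJ)/ma-def2-SVP (with p functions on hydrogen) in a conductor-like polarizable continuum model of acetonitrile. The blind forecast of -5.0 kcal/mol for the reaction energy in electronic energy between the separate, relaxed molecules of the two sides at ωB97M-V/def2-TZVP//B3LYP-D3(BJ)/ma-def2-SVP (with p functions on hydrogen) in a conductor-like polarizable continuum model of acetonitrile came out 1.9 kcal/mol too high, which counts as a hit. The calculation also gives a reaction energy of -8.7 kcal/mol in electronic energy between the minima at the two ends of the path at B3LYP-D3(BJ)/ma-def2-SVP (with p functions on hydrogen) in a conductor-like polarizable continuum model of acetonitrile. The path ends with a reaction energy of -9.3 kcal/mol in electronic energy between the minima at the two ends of the path at ωB97M-V/def2-TZVP//B3LYP-D3(BJ)/ma-def2-SVP (with p functions on hydrogen) in a conductor-like polarizable continuum model of acetonitrile.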